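How close can a forecast made from the structures alone come to the calculation for this reaction, and in which direction does each guess miss?

Let us begin with what the forecaster could see: the structures, the bonds that change, the level, the medium and the question asked. It could see no number of the calculation. The reaction it looked at is this one: `c1ccc([C:1]#[N+:8][CH2-:3])cc1.[CH:7]#[CH:9]>>c1ccc([C:1]2=[N:8][CH2:3][CH:9]=[CH:7]2)cc1`.

The step drawn here, read from left to right, is a 1,3-dipolar cycloaddition of a nitrile ylide to an alkyne.

Partner A is `[CH2-:3][N+:8]#[C:1]c1ccccc1`, which bears C1, C3 and N8, and partner B is `[CH:7]#[CH:9]`, which bears C7 and C9.

Read the left side slowly, atom by atom. In partner A, C1 carries the phenyl ring and is triple-bonded to N8, which bears the formal positive charge. N8 is bonded in turn to C3, a methylene end with the formal negative charge. In partner B, C7 and C9 are joined by a triple bond. On the right side, C1 and N8 are doubly bonded, C7 and C9 are doubly bonded, and C3 is a methylene group between N8 and C9. Two bonds form, C1-C7 and C3-C9. The product holds a five-membered ring.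

Now follow the forecaster's thinking. The forecaster reasoned that partner A would donate from its filled orbital into the empty orbital of partner B. The forecaster reasoned that C3 would lead this attack as the formally negative end with no substituent. It expected C3-C9 to be short at the transition state. The forecaster argued that the phenyl group on C1 would draw charge away from C1. It expected C1-C7 to stay clearly longer. Bending the linear dipole should be the main price of reaching the transition state. The forecaster thought that the phenyl group would make that bending cheaper, so it expected a low barrier. The forecaster judged that the ring formation would be exothermic and expected an early transition state with both forming bonds still long.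

With that in mind, we can open the calculation. The saddle point it locates has a single imaginary frequency of 344i cm-1. Take the bond at the phenyl end of the dipole first. The optimised structure has a C1-C7 distance of 2.46 Å at the transition state. The forecast of 2.65 Å for C1-C7 turned out 0.19 Å too long. Now the methylene end, where the structure has a C3-C9 distance of 2.50 Å. The forecast of 2.25 Å for C3-C9 turned out 0.25 Å too short. Side by side, C1-C7 at the transition state, 2.46 Å, is shorter than C3-C9, 2.50 Å. For scale, the closed ring has a C1-C7 distance of 1.48 Å at the product end of the path and a C3-C9 distance of 1.50 Å.

Distances alone leave open how much bonding is present, so we need a second measure. Charges are IAO charges and bond orders are Wiberg bond orders in the IAO basis, at B3LYP-D3(BJ)/def2-SVP. The saddle point shows a C1-C7 bond order of 0.21 at the transition state and a C3-C9 bond order of 0.21. Inside the partners, the same structure has a C7-C9 bond order of 2.73 and a C3-N8 bond order of 1.48. How far has each forming bond travelled? C1-C7 has covered 18% of the way to its product bond order, and C3-C9 has covered 20% of the way to its product bond order. The two forming bonds have made 19% of their change in bond order on average, with a synchronicity of 0.95 at the transition state. At the transition state, C3-C9 and C1-C7 are about equally far along. As for the position of the transition state, the blind forecast that the transition state would be early holds: the transition state is early.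

Next come the electrons. Partner A has given up 0.10 e of charge at the transition state, and partner B has taken up 0.10 e of charge at the transition state. One side of the orbital ladder has the HOMO of partner A at -5.4 eV at B3LYP-D3(BJ)/def2-SVP and the LUMO of partner A at -1.6 eV at B3LYP-D3(BJ)/def2-SVP. The other side has the HOMO of partner B at -8.0 eV at B3LYP-D3(BJ)/def2-SVP and the LUMO of partner B at 1.0 eV at B3LYP-D3(BJ)/def2-SVP. The gap from the HOMO of partner A to the LUMO of partner B at B3LYP-D3(BJ)/def2-SVP, 6.4 eV, and the gap from the HOMO of partner B to the LUMO of partner A at B3LYP-D3(BJ)/def2-SVP, 6.4 eV, are about the same.

Now to energy, where one convention applies: unless something else is named, barriers are counted from the complex of the two partners and given in electronic energy, in the gas phase, at ωB97M-V/def2-TZVP//B3LYP-D3(BJ)/def2-SVP. Reaching the saddle point means bending both partners, and the electronic distortion energy of partner A at B3LYP-D3(BJ)/def2-SVP in the gas phase, 9.2 kcal/mol, is larger than that of partner B, 5.0 kcal/mol. The balance runs like this: the 9.2 kcal/mol of electronic energy to distort partner A, the 5.0 kcal/mol of electronic energy to distort partner B and the electronic interaction energy of -9.4 kcal/mol between them add up to the barrier of 4.8 kcal/mol in electronic energy above the separated molecules at B3LYP-D3(BJ)/def2-SVP in the gas phase. The same structures also give a barrier of 9.5 kcal/mol in electronic energy above the complex of the two partners at B3LYP-D3(BJ)/def2-SVP in the gas phase. Keep basis-set superposition in mind: with a double-zeta basis, partners that sit close use each other's basis functions, so the complex and the saddle point both come out a few kcal/mol too low relative to the separated molecules. At B3LYP-D3(BJ)/def2-SVP, in electronic energy, a conductor-like polarizable continuum model of acetonitrile in place of the gas phase raises the barrier, counted from the separated molecules, by 1.4 kcal/mol. For the full step the calculation arrives at a reaction energy that comes to -93.9 kcal/mol in electronic energy between the minima at the two ends of the path at ωB97M-V/def2-TZVP//B3LYP-D3(BJ)/def2-SVP in the gas phase. What of the climb from the complex itself? Its height comes out as a barrier of 11.1 kcal/mol in electronic energy above the complex of the two partners at ωB97M-V/def2-TZVP//B3LYP-D3(BJ)/def2-SVP in the gas phase. The blind forecast of 9.0 kcal/mol for the barrier in electronic energy above the complex of the two partners at ωB97M-V/def2-TZVP//B3LYP-D3(BJ)/def2-SVP in the gas phase turned out 2.1 kcal/mol too low.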